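A: The forecaster thought at once of a shift in which six atoms rearrange in a loop. Here is the reactant, `CC(=O)O/[CH:3]=[CH:4]/[CH2:8][O:2][C:9](N(C)C)=[CH2:5]`, and here the product, `CC(=O)O[C@H:3]([CH2:5][C:9](N(C)C)=[O:2])[CH:4]=[CH2:8]`.

B: Walk me round the loop as drawn.

A: C5, C9, O2, C8, C4 and C3. C5-C3 forms and O2-C8 breaks. C9 carries the dimethylamino group, and C3 carries the acetoxy group. The reacting atoms form a ring of six atoms at the transition state, of chair shape.

B: What did the forecaster make of the amino group?

A: The forecaster reasoned that it pushes electron density toward C5. It mistakenly thought that the same group should steady positive charge on the allyl part as O2-C8 stretches; in fact the group lies on the other side of that bond and is not conjugated with the allyl part. The barrier was therefore expected to come out below that of an unsubstituted parent.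

B: And the consequence for the two distances?

A: The forecaster pictured a dissociative transition state, so it guessed a stretched O2-C8 beside a still long C5-C3. The acetoxy oxygen on C3 was expected to take some density from the receiving carbon, which should lengthen C5-C3 further.

B: Did entropy enter its estimate of the barrier?

A: The forecaster argued that closing a ring within one molecule should cost little entropy. The free-energy barrier should then lie close to the electronic one.

B: Where along the path did it place the saddle point?

A: The forecaster reasoned that making an amide carbonyl group should pull the reaction hard. Its guess was nevertheless a central transition state.

B: Then the geometry. What does the optimised saddle point look like at the forming bond?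

A: The optimised structure has a C5-C3 distance of 2.37 Å at the transition state, against a C5-C3 distance of 1.54 Å at the product end of the path. The blind forecast of 2.40 Å for C5-C3 at the transition state came out 0.03 Å too long, which counts as a hit.

B: And the bond to oxygen?

A: It starts with an O2-C8 distance of 1.44 Å at the reactant end of the path, and the saddle point shows an O2-C8 distance of 1.87 Å at the transition state. For this second distance, the forecast of 1.90 Å for O2-C8 came out 0.03 Å too long, which counts as a hit.

B: Is it a proper saddle point?

A: The frequency analysis finds a single imaginary frequency of 484i cm-1. Within that mode, O2-C8 makes up 62% of the stretching of the two forming and breaking bonds in the imaginary mode.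

B: How high is it? State the convention before the number.

A: The convention is this: unless something else is named, an energy here is a free energy (harmonic, 1 M) at M06-2X/def2-TZVP on geometries from B3LYP-D3(BJ)/def2-SVP in the gas phase, and a barrier is counted from the reactant at its lowest located minimum. The climb comes out as a barrier of 22.5 kcal/mol in free energy (harmonic, 1 M) above the reactant at its lowest located minimum at M06-2X/def2-TZVP//B3LYP-D3(BJ)/def2-SVP in the gas phase. The blind forecast of 23.0 kcal/mol for the barrier in free energy (harmonic, 1 M) above the reactant at its lowest located minimum at M06-2X/def2-TZVP//B3LYP-D3(BJ)/def2-SVP in the gas phase came out 0.5 kcal/mol too high, which counts as a hit.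

B: What lies on the other side?

A: The calculation gives a reaction energy of -31.7 kcal/mol in free energy (harmonic, 1 M) between the separate, relaxed molecules of the two sides at M06-2X/def2-TZVP//B3LYP-D3(BJ)/def2-SVP in the gas phase.

B: How far have the two bonds come at the top? Say what your measure is.

A: A word on the measure: the bond orders are of Wiberg's kind, in the IAO basis and the charges are IAO charges, at B3LYP-D3(BJ)/def2-SVP. The saddle point has a C5-C3 bond order of 0.29 at the transition state and an O2-C8 bond order of 0.47. In terms of progress, C5-C3 stands at 30% of its change in bond order, while O2-C8 stands at 48% of its change in bond order.

B: And the average of the two?

A: On average the two forming and breaking bonds stand at 39% of their change in bond order. As to where the saddle point lies, the blind forecast that the transition state would be central does not hold: the saddle point is early.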